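The forecaster could see two drawn structures, the list of bonds that change, and the method to be used. It could see no energy, no distance and no bond order. To fix the names, partner A is `[H]/[N:3]=[NH+:2]\[CH-:9]N`, which bears N2, N3 and C9, and partner B is `[CH4:1]`, which bears C1 and H1. As drawn, C9 carries a formal negative charge and an amino group, N2 carries the formal positive charge, and N3 is the outer nitrogen of the chain. Methane brings one carbon and the hydrogen that moves. On the way to `[CH3:1][CH:9](N)[NH:2][NH2:3]`, C9-C1 forms, N3-H1 forms and C1-H1 breaks. The reacting atoms C9, N2, N3, H1 and C1 make up a ring of five atoms at the transition state.

The forecaster reasoned that C9 would attack C1 while N3 pulled H1 away, all within one cyclic event. It mistakenly thought the amino group on C9 should make that carbon a keener nucleophile, whereas this donor pushes electron density towards N3, the nucleophilic end of the chain. Methane, in the forecaster's view, offered nothing to grip, with an unpolarised and strong bond to hydrogen. The forecaster argued that taking H1 from an unactivated alkane would be costly, and that the charged chain would also have to give up its delocalisation. A high barrier was expected on those two counts. The forecaster reasoned that the move of H1 to N3 would have to go a good way before the new carbon-carbon bond could pay anything back. The distance N3-H1 should then already be close to bonding, while C9-C1 was expected to stay long. The forecaster assumed a release of energy overall, but it judged that the price of opening methane would keep the saddle point from coming early. With one new bond expected to be largely made and the other only starting, the forecaster concluded that the transition state would be central.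

Now to the optimised saddle point, beginning with the carbon-carbon contact. The structure has C9-C1 measuring 2.51 Å at the transition state, against C9-C1 measuring 1.54 Å at the product end of the path. The blind forecast of 2.20 Å for C9-C1 at the transition state was 0.31 Å too short. The moving hydrogen comes next: the geometry shows N3-H1 measuring 1.26 Å and C1-H1 measuring 1.47 Å. For the nitrogen side of that transfer, the forecast of 1.35 Å for N3-H1 was 0.09 Å too long, which counts as a hit.

Distances are one way to look at a bond, and bond orders are another. A word on definitions: the bond orders are of Wiberg's kind, in the IAO basis and the charges are IAO charges, at B3LYP-D3(BJ)/def2-SVP. By that count C9-C1 has covered 27% of the way to its product bond order at the transition state. For the two bonds to H1, N3-H1 has covered 55% of the way to its product bond order, and C1-H1 has covered 54% of the way to its product bond order. Over the whole set, on average the three forming and breaking bonds stand at 45% of their change in bond order. The blind forecast that the transition state would be central holds: the saddle point is central.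

What remains is the height of the climb. The convention is this: barriers are counted from the complex of the two partners; unless something else is named they are given in electronic energy, in the gas phase, at M06-2X/def2-TZVP//B3LYP-D3(BJ)/def2-SVP. The step ends with a -28.9 kcal/mol reaction energy in electronic energy between the minima at the two ends of the path at M06-2X/def2-TZVP//B3LYP-D3(BJ)/def2-SVP in the gas phase. Two other functionals were tried on the same geometries, and one of them yields a barrier of 34.6 kcal/mol in electronic energy above the complex of the two partners at B3LYP-D3(BJ)/def2-SVP in the gas phase. The second yields a barrier of 35.3 kcal/mol in electronic energy above the complex of the two partners at ωB97M-V/def2-TZVP//B3LYP-D3(BJ)/def2-SVP in the gas phase. At the reference method the calculation gives a barrier of 36.0 kcal/mol in electronic energy above the complex of the two partners at M06-2X/def2-TZVP//B3LYP-D3(BJ)/def2-SVP in the gas phase. The blind forecast of 38.0 kcal/mol for the barrier in electronic energy above the complex of the two partners at M06-2X/def2-TZVP//B3LYP-D3(BJ)/def2-SVP in the gas phase was 2.0 kcal/mol too high, which counts as a hit.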